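Bromo member: `O=C1CC[N+:8](=[CH2:1])[N-:4]1.C[C:9]#[C:7]Br>>C[C:9]1=[C:7](Br)[CH2:1][N:8]2CCC(=O)[N:4]21`

Ethyl member: `O=C1CC[N+:8](=[CH2:1])[N-:4]1.CC[C:7]#[C:9]C>>CC[C:7]1=[C:9](C)[N:4]2C(=O)CC[N:8]2[CH2:1]1`

The pair shown is made of two reactions of a single class: each time, from left to right as drawn, a 1,3-dipolar cycloaddition of an azomethine imine to an alkyne.

Same in both: the azomethine imine on the left, a five-membered ring in which N4 carries the negative formal charge and stands next to a carbonyl group, while N8 carries the positive one and is double-bonded to the methylene carbon C1. Its partner on the left-hand side is an alkyne, with C7 and C9 joined by a triple bond and a methyl group on C9. Each right-hand side is a single molecule: two five-membered rings fused across the two nitrogens. It has two bonds that the left-hand side lacks, C1-C7 and N4-C9. No pair of bonded atoms comes fully apart. C1-N8 drops to a single bond, and both nitrogens are neutral as drawn. C7-C9 is a double bond on the right. The one group changed is the substituent on C7: a bromine atom in the bromo member, an ethyl group in the ethyl member. It sits directly on C7, an atom whose bonds change, on both sides of the arrow. On the right, C7 is also bonded to C1 and C9, and that places the group next to both.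

A difference of 1.0 kcal/mol or less is too close to call; above that, the lower reaction energy is the more negative or less positive one; only the level changes; the reaction energies stay electronic and in the gas phase; reactants and products keep the structures optimised at B3LYP-D3(BJ)/def2-SVP, at whichever level their energy is computed; a reaction energy is, for both members, the difference between the separate, relaxed molecules of the two sides, left-hand side subtracted from right-hand side.

For the reaction energy at M06-2X/def2-TZVP the calculation returns -60.4 kcal/mol for the bromo member and -54.0 kcal/mol for the ethyl member: the bromo member is lower in reaction energy by 6.4 kcal/mol.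

Taken at ωB97M-V/def2-TZVP, the reaction energy is -64.7 kcal/mol in the bromo member's case and -58.1 kcal/mol in the ethyl member's, so that the bromo member lies 6.6 kcal/mol lower.

Subtracting the bromo member's reaction energy from the ethyl member's gives the energy of a formal exchange: the ethyl member's reaction forwards, the bromo member's backwards.

The bromo member's reaction energy shifts by -4.3 kcal/mol between M06-2X/def2-TZVP and ωB97M-V/def2-TZVP; the ethyl member's shifts by -4.1 kcal/mol; that takes the difference from +6.4 kcal/mol to +6.6 kcal/mol: a change of 0.2 kcal/mol.

For 263 counted pairs from 257 reactions of the class, a pair's difference changes by a median of 0.3 kcal/mol, against 3.2 kcal/mol for a reaction energy alone, both as sizes; in eight pairs out of ten the change is 0.6 kcal/mol or less; a lower member is named at M06-2X/def2-TZVP in 212 pairs; at ωB97M-V/def2-TZVP that member stays lower in 202, gives way in none, and the call is too close in 10; the pairs counted for the class include this pair.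

Looking ahead to the next pair of this class, carry the difference at M06-2X/def2-TZVP over unchanged; eight times out of ten the difference at ωB97M-V/def2-TZVP lies within 0.6 kcal/mol of that; of the 212 ranked pairs the ranking survives in 202; a difference changes by 0.3 kcal/mol in the median, a reaction energy on its own shifts by 3.2 kcal/mol: at least twice as much; what is measured is the change of level, not the error of either level.

The rule, applied to this pair, misses by 0.2 kcal/mol, within the 0.6 kcal/mol allowed; the ranking is the same both times: the bromo member lies lower at M06-2X/def2-TZVP and at ωB97M-V/def2-TZVP.

How often such an estimate holds was counted on some computed cases of the class; for further cases it may hold less often.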